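`C[C@]1(C=O)C[C@@H:6]2[C:5](=O)[O:8][C@H:2]1[CH:3]=[CH:7]2>>O=[C:5]=[O:8].C[C@]1(C=O)C[CH:6]=[CH:7][CH:3]=[CH:2]1`

`CC1(C)C[C@H:6]2[C:5](=O)[O:8][C@@H:2]1[CH:3]=[CH:7]2>>O=[C:5]=[O:8].CC1(C)C[CH:6]=[CH:7][CH:3]=[CH:2]1`

Taken from left to right as drawn, each of the two reactions is a retro-Diels-Alder loss of carbon dioxide from the bicyclic adduct of a 2-pyrone and an alkene.

Both reactions share one reacting core. Each left-hand side is a single bicyclic lactone whose bridgehead carbons, C2 and C6, are linked by three two-atom bridges: the ester unit O8-C5, the alkene unit C7-C3, and a saturated pair of carbons. Each right-hand side is two molecules, carbon dioxide and a cyclohexadiene. Carbon dioxide contains C5, O8 and the carbonyl oxygen of the lactone; the cyclohexadiene contains the remaining ring carbons. In the formyl member and the methyl member alike, two bonds break: C6-C5 and C2-O8. C6-C7 rises to a double bond, as does C3-C2, and O8-C5 rises to a double bond as well. C7-C3 drops to a single bond. The saturated bridge consists of a methylene carbon bonded to C6 and a quaternary carbon bonded to C2. The quaternary carbon carries one methyl group in both members, and its other substituent is the one change: a formyl group in the formyl member, a further methyl group in the methyl member. On the left-hand side, this group stands on the carbon next to C2, and the methylene carbon separates that carbon from C6. On the right-hand side, it stands on the same carbon, now next to the diene end C2, with the methylene carbon next to the diene end C6.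

The structures of reactants and products were optimised once, in the gas phase, and both media use them; one definition serves both members: right-hand side less left-hand side, taken between the separate, relaxed molecules of the two sides; only the medium changes; the reaction energies stay electronic and at B3LYP-D3(BJ)/def2-SVP; which member has the lower, that is the more negative, reaction energy is said only for differences above 1.0 kcal/mol. In the gas phase the reaction energy of the formyl member is -3.9 kcal/mol and that of the methyl member -3.0 kcal/mol: too close to call, the difference being 0.9 kcal/mol. The reaction energies in a conductor-like polarizable continuum model of acetonitrile are -0.7 kcal/mol (the formyl member) and 0.6 kcal/mol (the methyl member); the two differ by 1.3 kcal/mol, with the formyl member the lower. The difference, the methyl member's reaction energy less the formyl member's, is what a formal exchange would cost or give: the methyl member's reaction forwards together with the formyl member's backwards. Between the gas phase and the conductor-like model of acetonitrile the shifts in reaction energy are +3.2 kcal/mol for the formyl member, +3.6 kcal/mol for the methyl member; with its sign, the difference is +0.9 kcal/mol before and +1.3 kcal/mol after the change, 0.4 kcal/mol apart. In this class, where 107 pairs of 109 reactions are counted, 0.5 kcal/mol is the median size of a difference's change, 3.6 kcal/mol that of a reaction energy's shift; in eight pairs out of ten the change is 0.9 kcal/mol or less; for the 50 pairs that can be ranked in the gas phase, the ranking in the conductor-like model of acetonitrile is the same in 41, reversed in none and too close to call in 9; this pair was itself counted for the class. For a pair of the class that was not counted, carry the difference in the gas phase over unchanged; eight times out of ten the difference in the conductor-like model of acetonitrile lies within 0.9 kcal/mol of that; the lower member stays the lower in 41 of 50 pairs that can be ranked; one reaction energy alone shifts by 3.6 kcal/mol in the median, at least double the 0.5 kcal/mol of a difference; the counts compare one setting with the other and give no verdict on the continuum model. This pair's own difference changes by 0.4 kcal/mol between the two settings, within the rule's 0.9 kcal/mol; no ranking can be given in the gas phase; in the conductor-like model of acetonitrile the formyl member is the lower.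

How often such an estimate holds was counted on some computed cases of the class; for further cases it may hold less often.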